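Read off the drawing, the reacting atoms of this step are an imine carbon, a nitrogen bearing one hydrogen, and the two carbons of an alkene: `[H]/N=[CH:1]\[NH:8][C:2](C=C)=[CH2:4]>>[H]/N=[CH:1]\[CH2:4]/[C:2](C=C)=[N:8]\[H]`. A class means here the same pattern of bonds that form, break or change their order, between the same elements; its members are steps of two public data sets, computed anew. The reactant, `[H]/N=[CH:1]\[NH:8][C:2](=[CH2:4])C=C`, is an acyclic formamidine with a dienyl substituent on nitrogen. In the middle of the chain stands N8, which bears one hydrogen and has two carbon neighbours, C1 and C2. C1 is the imine carbon: it bears one hydrogen and a double bond to a terminal nitrogen, and that nitrogen carries one hydrogen of its own. C2 is an alkene carbon: it bears a vinyl group, N8 and a double bond to C4. C4 is a methylene end with two hydrogens and no substituent. C1 and C4 share no bond in the reactant, and N8 and C2 lie between them along the chain. The step carries the imine carbon from N8 over to C4. Reactant and product are isomers, and no hydrogen changes the atom it sits on. C4-C1 forms, C1-N8 breaks, C2-N8 rises to a double bond and C4-C2 drops to a single bond. In the calculation, C1, C4, C2 and N8 form a ring of four atoms at the saddle point. The product, `[H]/N=[CH:1]\[CH2:4]/[C:2](C=C)=[N:8]\[H]`, has a new carbon-carbon bond that makes C4 the methylene link between C1 and C2, and a new double bond that makes N8 an imine nitrogen on C2. Both barriers are electronic energies in the gas phase, counted from the minimum at the reactant end of the path, on geometries from B3LYP-D3(BJ)/def2-SVP. Between B3LYP/def2-SVP and B3LYP-D3(BJ)/def2-SVP this step's barrier moves by -1.3 kcal/mol: from 86.2 kcal/mol to 84.9 kcal/mol. In its class, 196 steps computed alike, the same change comes to -0.1 kcal/mol in the median and to between -1.3 kcal/mol and +0.7 kcal/mol in eight of ten: this step lies at the lower edge of that span. A small median move, -0.1 kcal/mol: what counts on a next step of this class computed alike is the allowance, 1.2 kcal/mol around the barrier at B3LYP/def2-SVP with the median added: it held in eight of ten or more of these steps. For this step too the sum came within the allowance: 86.1 kcal/mol, 1.2 kcal/mol from its barrier at B3LYP-D3(BJ)/def2-SVP; without the median added the miss is 1.3 kcal/mol; this step is itself among the 196 steps counted.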